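`[CH2:2]=[N+:1]=[N-:8].CC(C)/[CH:3]=[CH:6]/[N+](=O)[O-]`

The bonds to make are C2-C3 and N8-C6, and their labels are those of the reaction as drawn: `[CH2:2]=[N+:1]=[N-:8].CC(C)/[CH:3]=[CH:6]/[N+](=O)[O-]>>CC(C)[C@@H:3]1[CH2:2][N:1]=[N:8][C@H:6]1[N+](=O)[O-]`. As drawn, from left to right, this step is a 1,3-dipolar cycloaddition of a diazo compound to an alkene. On the left stand two separate molecules. One is diazomethane, a chain of C2, N1 and N8, with a formal plus charge on N1 and a formal minus charge on N8. C2 is its methylene end, and N8 is its terminal nitrogen. The other molecule is an alkene with its double bond between C3 and C6, drawn trans. C3 carries an isopropyl group, and C6 carries a nitro group. On the right stands one molecule, a pyrazoline ring of five atoms. C2-C3 is a new bond that joins the methylene end to the carbon with the isopropyl group. N8-C6 is a new bond that joins the terminal nitrogen to the carbon with the nitro group. C2-N1, drawn double on the left, drops to a single bond. C3-C6 drops to a single bond. Those second bonds are the ones gone from the drawing, and no atom leaves either molecule. The formal charges drawn on N1 and N8 are absent from the product. C3 and C6 are stereocentres in the product, each with one configuration drawn. A single level serves throughout, B3LYP-D3(BJ)/def2-SVP in the gas phase, for geometries and harmonic frequencies too; throughout this class two molecules become one; both reaction energies are differences between the separate, relaxed molecules of the two sides, product side less reactant side. This step's reaction energy is -30.6 kcal/mol in electronic energy and -25.1 kcal/mol with zero-point energy: a correction of +5.5 kcal/mol. Zero-point energy is what vibrations hold even at absolute zero; one molecule made from two has more vibrations than the two had together. Whatever the class, over 22,029 computed steps in which two molecules become one, the largest with 28 non-hydrogen atoms, the corrections have their median at +4.5 kcal/mol; +3.4 kcal/mol to +5.6 kcal/mol holds four in five; a step of an unknown class can go by this: add 4.5 kcal/mol to its electronic reaction energy, give or take 1.1 kcal/mol. That margin comes from the classes counted, most of them cycloadditions, and holds less often outside them. Set apart as this class, 719 counted steps show a median correction of +4.9 kcal/mol, with +4.1 kcal/mol to +5.6 kcal/mol for four in five; this step lies inside that range. To estimate the reaction energy with zero-point energy of a further step of this class, add 4.9 kcal/mol to its electronic reaction energy and allow 0.8 kcal/mol, that range's farthest reach from its median; the margins told here describe the correction's spread, not the reaction energy's accuracy. This step by the coarser rule: -26.1 kcal/mol, against -25.1 kcal/mol from the calculation, a gap of 1.0 kcal/mol, inside that rule's margin of 1.1 kcal/mol. With the class known, -30.6 kcal/mol plus 4.9 kcal/mol comes to -25.7 kcal/mol, which leaves 0.6 kcal/mol to the computed -25.1 kcal/mol, inside the class's margin of 0.8 kcal/mol; of the two the class's rule lands nearer.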